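On seeing `O(c1c(S)c[n:1]n(-c2cc(ccc2)F)c1=O)CC.[Cl:8][CH2:9]C(NC)=O>>c1(cc(ccc1)-n1c(c(c(S)c[n+:1]1[CH2:9]C(NC)=O)OCC)=O)F.[Cl-:8]`, the forecaster thought of charge above all. In kind, the step is a displacement of halide from an alkyl halide by the ring nitrogen of a pyridine-type ring. The forecaster reasoned that a neutral ring nitrogen and a neutral alkyl chloride would give a cationic ring and a chloride ion. It reasoned that only the attraction between the developing ions would offset the cost of separating them. The forecaster judged N1 a poor nucleophile. The forecaster reasoned that the neighbouring ring nitrogen, the fluorophenyl group and the ring carbonyl would all draw electron density away from it. The forecaster expected the adjacent amide carbonyl to activate C9. The amide hydrogen might also stay close to the departing chloride and stabilise it. The thiol hydrogen might offer further help if the geometry allowed. These aids should lower the barrier somewhat, but they would be too weak to overcome the cost of separating charge and the poor nucleophile. For the transition state, the forecaster expected a strongly stretched C9-Cl8 bond because the chloride would have to depart far enough to carry its charge. It expected the forming N1-C9 bond to be fairly short, but thought the activated carbon and the weak nucleophile should keep it slightly longer than with simple amines; the second reason is mistaken, as a weaker nucleophile tends to give a later transition state with a shorter forming bond.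

Now the calculation. A neural network potential named OrbMol v2 produced geometries and energies. A word on the energies: the zero is the complex of the two partners, with gas-phase free energy (low modes treated after Grimme, 1 atm and 298 K), if nothing else is said. The step comes with a barrier of 43.5 kcal/mol. The blind guess of 33.0 kcal/mol for the barrier ended up 10.5 kcal/mol too low. One initial conformer underlies the barrier.

Now the saddle point itself. The charges and the Wiberg bond orders are those of GFN2-xTB. The geometry around C9 shows N1-C9-Cl8 at 165° at the saddle point. Turning to the two partners, the substrate has given up charge at the saddle point, and the chloroacetamide has taken up charge at the transition state. The bonds themselves carry an N1-C9 bond order of 0.40 at the saddle and a C9-Cl8 bond order of 0.46.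

Now the distances. On the chlorine side, the chloroacetamide shows C9-Cl8 at 1.79 Å at the path's reactant end, against a C9-Cl8 distance of 2.42 Å at the saddle. The guess of 2.35 Å for C9-Cl8 lay 0.07 Å too short. The ring nitrogen shows N1-C9 of length 1.47 Å at the product end, beside an N1-C9 separation of 1.92 Å at the transition state. The guess of 1.95 Å for N1-C9 proved 0.03 Å too long. The potential approximates ωB97M-V with def2-TZVPD.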